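In `C[C:9]#[N+:4][O-:5].COC[C:2]#[N:8]>>COC[c:2]1[o:5][n:4][c:9](C)[n:8]1` the atom labels name the bonds that have to be made and broken. The step drawn here, read from left to right, is a 1,3-dipolar cycloaddition of a nitrile oxide to a nitrile. C9-N8 and O5-C2 are the two new bonds, and each of them joins an atom of one molecule to an atom of the other. No bond is broken outright: every pair of atoms bonded in the reactants is still bonded in the product. One molecule, `C[C:9]#[N+:4][O-:5]`, is acetonitrile oxide, a chain of the three heavy atoms C9, N4 and O5 with a methyl group on C9. C9-N4 is a triple bond and N4-O5 a single bond; N4 carries a formal positive charge and O5 a formal negative charge. The other molecule, `COC[C:2]#[N:8]`, is methoxyacetonitrile, whose cyano group is C2 triply bonded to N8. A methylene group links C2 to the methoxy oxygen, and neither C2 nor C9 carries a hydrogen. The chain spans the cyano group with O5 on its carbon and C9 on its nitrogen. The product, `COC[c:2]1[n:8][c:9](C)[n:4][o:5]1`, is a neutral oxadiazole, a ring of five atoms in the sequence C2, O5, N4, C9, N8. In its form with alternating bonds, C9-N4 drops to a double bond and N8-C2 drops to a double bond, while N4-O5 is drawn as a single bond and the formal charges are gone. C2 now bears the methoxymethyl group, and C9 the methyl group. Geometries from B3LYP-D3(BJ)/def2-SVP; on them electronic energies in the gas phase, barriers from the separated molecules. The barrier of this step: 8.5 kcal/mol at B3LYP-D3(BJ)/def2-SVP; 11.2 kcal/mol at ωB97M-V/def2-TZVP; the move, +2.7 kcal/mol. The class's own record, 63 steps computed alike: a median move of +3.8 kcal/mol, eight of ten from +3.1 kcal/mol to +4.5 kcal/mol: this step lies under the lower end of that span. A next step of this class computed alike: its barrier at B3LYP-D3(BJ)/def2-SVP plus the class's median, give or take 0.7 kcal/mol, is what to expect at ωB97M-V/def2-TZVP: it held in eight of ten or more of these steps. On this step itself 8.5 kcal/mol with the median added gives 12.3 kcal/mol, 1.1 kcal/mol from the 11.2 kcal/mol at ωB97M-V/def2-TZVP: outside that allowance; taken as it is, the barrier at B3LYP-D3(BJ)/def2-SVP misses that at ωB97M-V/def2-TZVP by 2.7 kcal/mol; this step is itself among the 63 steps counted.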